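The first thought of a forecaster who sees only these structures would settle on the ketene end of one molecule and the carbonyl group of the other. The reaction as drawn is `c1cc([C:9]([CH:2]=[C:6]=[O:5])=[O:8])ccn1.C[C:7](C(F)(F)F)=[O:1]>>C[C@:7]1(C(F)(F)F)[O:8][C:9](c2ccncc2)=[CH:2][C:6](=[O:5])[O:1]1`. As drawn, from left to right, this step is a [4+2] cycloaddition of an alpha-oxoketene with a carbonyl compound to a 1,3-dioxin-4-one. Partner A is `[O:5]=[C:6]=[CH:2][C:9](=[O:8])c1ccncc1`, which bears C2, O5, C6, O8 and C9, and partner B is `C[C:7](=[O:1])C(F)(F)F`, which bears O1 and C7.

The drawing asks for two new bonds, O8-C7 and C6-O1. C9-C2 rises to a double bond, while O8-C9, C2-C6 and C7-O1 each drop to a single bond. C6 starts as the central carbon of the ketene, bonded to C2 and O5 alone, and ends bonded to O1 as well. O8 starts as the acyl oxygen on C9 and ends between C9 and C7. O1 starts as the ketone oxygen on C7 and ends between C7 and C6. The product is drawn with a six-membered ring that holds two oxygen atoms. C7 keeps its methyl and trifluoromethyl groups, and C9 keeps its pyridine ring.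

From these structures the forecaster reasoned that C6 should be the most electrophilic site in either partner and that the lone pair on O1 should be the natural nucleophile. It reasoned that C6-O1 should therefore be far advanced at the transition state. The forecaster expected O8-C7 to trail well behind, since O8 was thought to be a weak nucleophile. The forecaster guessed a short distance for C6-O1 and a long one for O8-C7. The forecaster judged that one bond largely formed and the other scarcely started would put the transition state in a central position on the path. The forecaster reasoned that the trifluoromethyl group would weaken O1 as a nucleophile and raise the barrier, and it expected the same group to help O8-C7 by making C7 more electrophilic. The pyridine ring on C9 should give no strong acceleration. The forecaster reasoned that two molecules combining would pay an entropic penalty on top of a moderate electronic barrier, and it expected its figure for the free-energy barrier to carry both terms.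

The saddle point of this step has a single imaginary frequency of 199i cm-1. The path runs in one stage.

What, then, are the lengths of the two forming bonds at that point? The optimised structure has a C6-O1 distance of 2.04 Å at the transition state. The forecast of 1.85 Å for C6-O1 was 0.19 Å too short. The remaining new bond comes with an O8-C7 distance of 2.05 Å. On this distance: the forecast of 2.30 Å for O8-C7 was 0.25 Å too long. Set side by side, O8-C7 at the transition state, 2.05 Å, and C6-O1, 2.04 Å, are about the same. The finished ring gives the measure for both, with an O8-C7 distance of 1.42 Å at the product end of the path and a C6-O1 distance of 1.39 Å.

Distances are one measure of how far the reaction has gone, and bond orders are another. The charges are IAO charges and the bond orders are of Wiberg's kind, in the IAO basis, at B3LYP-D3(BJ)/def2-SVP. The two forming bonds carry an O8-C7 bond order of 0.23 at the transition state and a C6-O1 bond order of 0.23. On the scale from one end of the path to the other, O8-C7 stands at 24% of its change in bond order, and C6-O1 stands at 23% of its change in bond order. The two forming bonds have made 24% of their change in bond order on average. The blind forecast that the transition state would be central does not hold: this is an early transition state.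

How do the two new bonds share the work at the saddle point? At the transition state, O8-C7 and C6-O1 are about equally far along, and the calculation assigns a synchronicity of 0.99 at the transition state. The motion through the saddle point divides differently: O8-C7 makes up 35% of the stretching of the two forming bonds in the imaginary mode, and C6-O1 makes up 65% of the stretching of the two forming bonds in the imaginary mode.

The bonds of the old frame of partner A carry a C9-C2 bond order of 1.24 at the transition state, an O8-C9 bond order of 1.54 and a C2-C6 bond order of 1.41. The remaining two bonds on the path are the carbonyl bond of partner B and the carbon-oxygen bond of the ketene, with a C7-O1 bond order of 1.62 and an O5-C6 bond order of 2.08.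

There remains the question of what this geometry costs. What follows is free energy (low modes after Grimme, 1 atm) at ωB97M-V/def2-TZVP on geometries from B3LYP-D3(BJ)/def2-SVP in the gas phase wherever nothing else is named, with each barrier counted from the separated molecules. Bending each molecule into its shape at the saddle point has a price, and the electronic distortion energy of partner B at B3LYP-D3(BJ)/def2-SVP in the gas phase, 5.4 kcal/mol, is smaller than that of partner A, 12.5 kcal/mol. Facing that price stands an electronic interaction energy of -22.3 kcal/mol between the two distorted partners at the transition state at B3LYP-D3(BJ)/def2-SVP in the gas phase.

The frontier orbitals of the two molecules offer two possible pairings. Partner A brings the HOMO of partner A at -7.3 eV at B3LYP-D3(BJ)/def2-SVP and the LUMO of partner A at -2.3 eV at B3LYP-D3(BJ)/def2-SVP. Partner B brings the HOMO of partner B at -7.9 eV at B3LYP-D3(BJ)/def2-SVP and the LUMO of partner B at -1.7 eV at B3LYP-D3(BJ)/def2-SVP. Of the two pairings, the gap from the HOMO of partner A to the LUMO of partner B at B3LYP-D3(BJ)/def2-SVP, 5.6 eV, and the gap from the HOMO of partner B to the LUMO of partner A at B3LYP-D3(BJ)/def2-SVP, 5.5 eV, are about the same.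

For the step from end to end, the calculation has a -10.4 kcal/mol reaction energy in free energy (low modes after Grimme, 1 atm) between the separate, relaxed molecules of the two sides at ωB97M-V/def2-TZVP//B3LYP-D3(BJ)/def2-SVP in the gas phase. The height of the pass is the last quantity to name. The climb to the saddle point comes out as a barrier of 18.7 kcal/mol in free energy (low modes after Grimme, 1 atm) above the separated molecules at ωB97M-V/def2-TZVP//B3LYP-D3(BJ)/def2-SVP in the gas phase. The blind forecast of 27.0 kcal/mol for the barrier in free energy (low modes after Grimme, 1 atm) above the separated molecules at ωB97M-V/def2-TZVP//B3LYP-D3(BJ)/def2-SVP in the gas phase was 8.3 kcal/mol too high.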